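`CC(C)(C)OC(=O)[CH:5]=[CH2:9].FC(F)(F)[C:3](=[O:4])[O:10][OH:8]`

We see the ester group on C5 and a methylene end at C9. In the other molecule C3 carries the trifluoromethyl group with O4 and O10 on it, O10 is joined to O8, and O8 holds H8: `CC(C)(C)OC(=O)[CH:5]=[CH2:9].FC(F)(F)[C:3](=[O:4])[O:10][OH:8]>>CC(C)(C)OC(=O)[C@@H:5]1[CH2:9][O:8]1.FC(F)(F)[C:3]([OH:4])=[O:10]`. The step drawn here, read from left to right, is an epoxidation of an alkene by a peracid (the Prilezhaev reaction).

We read the changes straight off the drawing. C9-O8 forms, C5-O8 forms and H8-O4 forms, while O8-O10 breaks and O8-H8 breaks. C9-C5 drops to a single bond. On the acid side C3-O4 drops to a single bond and O10-C3 rises to a double bond. So O8 parts from both of its old neighbours, and H8 ends up on O4.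

What would we say from these structures alone? The forecaster reasoned that the ester group would deplete the double bond and raise the barrier. It reasoned that the trifluoromethyl group would make O8 strongly electrophilic and lower the barrier. The forecaster judged that the two effects would work against each other. The forecaster thought that H8 would stay on O8 until O8-O10 was on its way to breaking, with the shift to O4 as a final relaxation. It concluded that C5-O8 should start forming before O8-H8 would break. The saddle should come early, because the strong peracid and the exothermic overall process would pull it toward the reactant side. The forecaster pictured all the bonding changes passing through one saddle in a single sweep, which would make the path one stage.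

Now we walk the path from the reactant end. What follows is electronic energy at B3LYP-D3(BJ)/def2-SVP in the gas phase, with each barrier counted from the complex of the two partners, wherever nothing else is named. The bond orders are of Wiberg's kind, in the IAO basis. Let us put our finger on O8-O10 and C9-O8: the point at 24% of the stretch of the path in which the bonds change has an electronic energy at B3LYP-D3(BJ)/def2-SVP in the gas phase of 14.1 kcal/mol above the complex of the two partners, with 2.11 Å for C9-O8 (bond order 0.23), 2.27 Å for C5-O8 (0.18), 1.78 Å for H8-O4 (0.09), 1.00 Å for O8-H8 (0.75), 1.71 Å for O8-O10 (0.66).

Where does the transition state lie? The transition state is reached at 34% of the stretch of the path in which the bonds change. The blind forecast that the transition state would be early holds: at the transition state the several forming and breaking bonds stand, on average, at 26% of their change in bond order; under 40% counts as early and over 60% as late, so it is early; the per cent of the stretch measures something else, the place on the way.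

How high is the climb? We get a barrier of 23.8 kcal/mol in electronic energy above the complex of the two partners at ωB97M-V/def2-TZVP//B3LYP-D3(BJ)/def2-SVP in the gas phase. Beside it stands a barrier of 15.2 kcal/mol in electronic energy above the complex of the two partners at B3LYP-D3(BJ)/def2-SVP in the gas phase. The blind forecast of 14.0 kcal/mol for the barrier in electronic energy above the complex of the two partners at B3LYP-D3(BJ)/def2-SVP in the gas phase came out 1.2 kcal/mol too low, which counts as a hit.

Do the bonds change together or one after the other? The blind forecast that the path would run in one stage holds: along the path the bonds change in one stage. As to C5-O8 and O8-H8, the forecast that C5-O8 would change before O8-H8 along the path holds: along the path O8-H8 lags behind C5-O8. C5-O8 has made half of its change by 55% of the stretch of the path in which the bonds change, and O8-H8 has made half of its change by 89% of that stretch. For H8, along the path H8-O4 and O8-H8 change together.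

Now we turn to O8-H8 and H8-O4: the point at 99% of the stretch of the path in which the bonds change has an electronic energy at B3LYP-D3(BJ)/def2-SVP in the gas phase of 33.3 kcal/mol below the complex of the two partners, with 1.44 Å for C9-O8 (bond order 0.93), 1.59 Å for C5-O8 (0.84), 1.11 Å for H8-O4 (0.63), 1.55 Å for O8-H8 (0.20), 2.36 Å for O8-O10 (0.02). At 99% of that stretch the path is not yet at its end: the energy there lies 26.0 kcal/mol above the minimum at the product end of the path. The calculation gives a -59.3 kcal/mol reaction energy in electronic energy between the minima at the two ends of the path at B3LYP-D3(BJ)/def2-SVP in the gas phase.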